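What sits on the reacting atoms as drawn? The step is written `COC(=O)[N-:8]/[N+:3](C)=[N:5]/C.FC(F)(F)[C:7]#[CH:4]>>COC(=O)[N:8]1[N:3](C)[N:5](C)[C:7](C(F)(F)F)=[CH:4]1`. The first molecule, `C/[N:5]=[N+:3](\C)[N-:8]C(=O)OC`, is built on a chain of three nitrogen atoms. N8, at one end of the chain, bears a formal negative charge and the methoxycarbonyl group, whose carbonyl carbon is bonded directly to it. N3, in the middle, bears a formal positive charge and a methyl group. N5, at the other end, bears a methyl group as well, and a double bond joins it to N3. The second molecule, `[CH:4]#[C:7]C(F)(F)F`, has a triple bond between C7 and C4. C7 bears the trifluoromethyl group, and C4 bears a hydrogen.

What kind of step joins these two molecules? The two ends of the nitrogen chain, N8 and N5, meet the two carbons of the triple bond.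

The step drawn here, read from left to right, is a 1,3-dipolar cycloaddition of an azimine to an alkyne.

Which bonds form, and between which atoms? Two new bonds form. N5-C7 forms between the methyl-bearing end of the chain and the carbon that bears the trifluoromethyl group. N8-C4 forms between the end that bears the methoxycarbonyl group and the carbon that bears the hydrogen.

What becomes of the bonds already present? N5-N3 drops to a single bond. C7-C4 drops to a double bond. N3-N8 is drawn as a single bond on both sides. No bond breaks as drawn, and every atom of the two molecules stands in the product.

What does the product carry, and where? The product is `COC(=O)[N:8]1[CH:4]=[C:7](C(F)(F)F)[N:5](C)[N:3]1C`. N8, N3, N5, C7 and C4 are closed into one ring, with the three nitrogen atoms in a row and the two carbons joined by the double bond. N8 bears the methoxycarbonyl group, and N3 and N5 each bear a methyl group, so the two methyl-bearing nitrogens are neighbours. C7 bears the trifluoromethyl group and is bonded to N5. C4 bears the hydrogen and is bonded to N8. The formal charges of N8 and N3 are gone from the drawing.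

What shape do the reacting atoms take on the path? At the saddle point, N8, N3, N5, C7 and C4 form a ring of five atoms.

How far a bond has come means the share that it has made of its change in Wiberg bond order between the path's two ends; energies are electronic, at B3LYP-D3(BJ)/def2-SVP, in the gas phase, counted from the complex of the two partners. The step has a barrier of 14.3 kcal/mol and a reaction energy of -50.4 kcal/mol. The saddle point in numbers: N5-C7 2.22 Å (bond order 0.29) and N8-C4 2.12 Å (bond order 0.32). There the two forming bonds have come 29% of their way on the mean; in its class, 158 steps computed alike, the median is 30% and eight of ten lie between 28% and 32%: this step lies at the lower edge of that span, within a point of its end. Halved at the median of their reaction energies, -51.5 kcal/mol, these steps show a median of 29% at the saddle points of the more downhill half and of 30% in the other half: within a point of each other: in this class the two halves do not part; this step is of the less downhill half. Beside two other classes computed alike, from the most downhill on, each with its median reaction energy and the median of how far the bonds have come at its saddle points: this step's class, 158 steps: -51.5 kcal/mol, 30%; a retro-Diels-Alder loss of an alkene from a bicyclooctadiene to an arene, 43 steps: -10.3 kcal/mol, 50%; a [2+2] cycloreversion of a beta-lactone to a ketene and a carbonyl compound, 143 steps: +25.4 kcal/mol, 62%. On a next step of this step's class allow for 2 points to either side of the class's median: eight of ten or more of its steps lie within that.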